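The nitrile sulfide `O=[N+]([O-])c1cccc([C:1]#[N+:7][S-:2])c1` carries a nitro-substituted aryl ring on its carbon end C1, and N7 stands between C1 and the terminal sulfur S2. The alkene `CS[CH:8]=[CH2:5]` bears a methylthio group on C8, while C5 is its unsubstituted methylene end. The whole change is `O=[N+]([O-])c1cccc([C:1]#[N+:7][S-:2])c1.CS[CH:8]=[CH2:5]>>CS[C@H:8]1[S:2][N:7]=[C:1](c2cccc([N+](=O)[O-])c2)[CH2:5]1`. As drawn, from left to right, this step is a 1,3-dipolar cycloaddition of a nitrile sulfide to an alkene. Two new bonds form, C1-C5 and S2-C8. The product holds a five-membered ring.

The forecaster expected the methylthio group to make the alkene electron rich, and it reasoned that the nitroaryl group on C1 would lower the acceptor orbital of the dipole. The forecaster argued that this pairing would lower the barrier, and it thought nitrile sulfides inherently reactive. The forecaster reasoned that the step would trade the alkene pi bond and the high-energy dipole for two new sigma bonds and a five-membered ring, and it expected the new carbon-sulfur bond to temper the energy release.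

Throughout, energies are given in electronic energy at ωB97M-V/def2-TZVP//B3LYP-D3(BJ)/def2-SVP in the gas phase, unless something else is named, and a barrier is counted from the separated molecules. The calculation places the saddle point at a barrier of 6.0 kcal/mol in electronic energy above the separated molecules at ωB97M-V/def2-TZVP//B3LYP-D3(BJ)/def2-SVP in the gas phase. On that height, the blind forecast of 11.5 kcal/mol for the barrier in electronic energy above the separated molecules at ωB97M-V/def2-TZVP//B3LYP-D3(BJ)/def2-SVP in the gas phase lies 5.5 kcal/mol over the calculated value. Next in the series comes a barrier of 7.0 kcal/mol in electronic energy with zero-point energy above the separated molecules at ωB97M-V/def2-TZVP//B3LYP-D3(BJ)/def2-SVP in the gas phase. The enthalpy of activation is the heat content of the saddle point minus that of the starting point, with zero-point and thermal energy included. For this kind of energy, the series continues with a barrier of 6.6 kcal/mol in enthalpy above the separated molecules at ωB97M-V/def2-TZVP//B3LYP-D3(BJ)/def2-SVP in the gas phase. The free-energy part opens with a barrier of 19.8 kcal/mol in free energy (harmonic, 1 atm) above the separated molecules at ωB97M-V/def2-TZVP//B3LYP-D3(BJ)/def2-SVP in the gas phase. With the low modes treated separately, the entry is a barrier of 20.6 kcal/mol in free energy (low modes after Grimme, 1 atm) above the separated molecules at ωB97M-V/def2-TZVP//B3LYP-D3(BJ)/def2-SVP in the gas phase. Changing the standard state brings a barrier of 17.9 kcal/mol in free energy (harmonic, 1 M) above the separated molecules at ωB97M-V/def2-TZVP//B3LYP-D3(BJ)/def2-SVP in the gas phase, and with the low modes treated as before it brings a barrier of 18.7 kcal/mol in free energy (low modes after Grimme, 1 M) above the separated molecules at ωB97M-V/def2-TZVP//B3LYP-D3(BJ)/def2-SVP in the gas phase.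

Where does the count begin? Two zeros are on offer here: the separated molecules and the complex that they form. Counted from the complex of the two partners the barrier in electronic energy at B3LYP-D3(BJ)/def2-SVP in the gas phase is 11.3 kcal/mol higher than counted from the separated molecules. The depth of the complex is no sharp number here: in a double-zeta basis close partners borrow each other's basis functions, and that lowers both the complex and the transition state by a few kcal/mol against the separated molecules. The calculation reports a barrier of 14.7 kcal/mol in electronic energy above the complex of the two partners at ωB97M-V/def2-TZVP//B3LYP-D3(BJ)/def2-SVP in the gas phase. The enthalpy entry is a barrier of 13.9 kcal/mol in enthalpy above the complex of the two partners at ωB97M-V/def2-TZVP//B3LYP-D3(BJ)/def2-SVP in the gas phase. The free-energy entry is a barrier of 16.4 kcal/mol in free energy (harmonic, 1 M) above the complex of the two partners at ωB97M-V/def2-TZVP//B3LYP-D3(BJ)/def2-SVP in the gas phase.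

The step ends in the product. The calculation assigns it a -56.3 kcal/mol reaction energy in electronic energy between the separate, relaxed molecules of the two sides at ωB97M-V/def2-TZVP//B3LYP-D3(BJ)/def2-SVP in the gas phase. The path itself has a -46.5 kcal/mol reaction energy in electronic energy between the minima at the two ends of the path at ωB97M-V/def2-TZVP//B3LYP-D3(BJ)/def2-SVP in the gas phase. The functional used for the geometries returns a -36.2 kcal/mol reaction energy in electronic energy between the minima at the two ends of the path at B3LYP-D3(BJ)/def2-SVP in the gas phase. For the overall balance, the blind forecast of -44.0 kcal/mol for the reaction energy in electronic energy between the separate, relaxed molecules of the two sides at ωB97M-V/def2-TZVP//B3LYP-D3(BJ)/def2-SVP in the gas phase lies 12.3 kcal/mol over the calculated value.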